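Look at the bonds to be made in `C[C:2]#[N+:9][O-:8].CC(=O)O[CH:1]=[C:4](C)C>>CC(=O)O[C@@H:1]1[O:8][N:9]=[C:2](C)[C:4]1(C)C`: C2-C4 and O8-C1 are the new ones. Two bonds form, and none breaks as drawn. What gives way to make room for them? C4-C1 drops to a single bond, and C2-N9 drops to a double bond. N9-O8 is drawn as a single bond on both sides of the arrow.

Take the partners one at a time. In `C[C:2]#[N+:9][O-:8]` you have the chain C2, N9, O8: C2 carries a methyl group and a triple bond to N9, N9 carries the formal plus charge, and O8 carries the formal minus charge. In `CC(=O)O[CH:1]=[C:4](C)C` you have a double bond between C1 and C4: C1 carries one hydrogen and the oxygen of the ester group, and C4 carries two methyl groups.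

Which end goes to which? Read it off the product, `CC(=O)O[C@@H:1]1[O:8][N:9]=[C:2](C)[C:4]1(C)C`, where C2 is bonded to C4 and O8 is bonded to C1. Walk round its ring: C1, O8, N9, C2, C4, and back to C1. That ring has five atoms, three from the one partner and two from the other.

What has become of the formal charges? The product is drawn with none: N9 has a double bond to C2 and a single bond to O8, and O8 has two single bonds. C1 now carries two oxygens, O8 and the ester oxygen, along with C4 and its hydrogen. C4 now carries four carbons: C1, C2 and the two methyl groups. C1 is the one stereocentre of the product as drawn.

You make C2-C4 and O8-C1 in the same step, and at the saddle point the reacting atoms form a ring of five atoms. How high is the barrier to that saddle point?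

Each number in a solvent rests on single points at the gas-phase geometries, in electronic energy at B3LYP-D3(BJ)/def2-SVP, and is set against the gas phase; the barrier is counted from the complex of the two partners; up to 0.5 kcal/mol counts as about the same. The calculation gives this step a barrier of 22.8 kcal/mol in the gas phase. Acetonitrile lowers the barrier by 1.3 kcal/mol in the conductor-like model and lowers it by 1.1 kcal/mol in SMD. Toluene lowers the barrier by 0.7 kcal/mol in the conductor-like model and lowers it by 0.2 kcal/mol in SMD: the second counts as about the same as in the gas phase. Of the two solvents in the conductor-like model, acetonitrile gives the lower barrier, by 0.6 kcal/mol. Charges are IAO charges. The labelled atoms are C1 and C4, the two alkene carbons, and C2, N9 and O8 of the other partner; C2-C4 and O8-C1 are the new bonds, C4-C1 drops to a single bond, C2-N9 drops to a double bond, and N9-O8 is drawn single on both sides. The labelled atoms bear about as much charge, whatever its sign, at the transition state as at the reactant end of the path. In every 100 steps computed alike whose labelled atoms bear about as much charge, signs aside, at the transition state, acetonitrile in the conductor-like model lowers the barrier in 55, raises it in 12 and leaves it about the same in 33: this step belongs to the 55 with the lower barrier; in SMD acetonitrile lowers this step's barrier.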